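Question: for the step `C[CH:9](C[CH:6]=[CH2:3])[N:2](O)[CH3:5]>>O[N:2]=[CH2:5].C[CH:9]1C[CH:6]1[CH3:3]`, how high is the barrier, how long are C3-H5 and C9-N2 at the transition state, and where between the two sides does that transition state stand?

The forecaster thought first of a group transfer with a price attached. It reasoned that the new carbon-nitrogen double bond would be the main compensation for the lost carbon-carbon double bond and for the cost of building a three-membered ring. The forecaster argued that the hydrogen transfer and the ring closure would be geometrically at odds. It pictured a cyclic arrangement that would be wide and floppy and not compact. The forecaster judged that the methyl group on the carbon leaving nitrogen should stabilise that carbon somewhat, and that the hydroxyl group on nitrogen should help the emerging double bond. It concluded that neither effect would offset the cost of the small ring, so it expected a high barrier. For C9-N2 the forecaster expected a bond that would be clearly stretched but not gone, since it thought that this cleavage should be the more advanced part of the change. For C3-H5 the forecaster expected an intermediate distance, with the hydrogen pictured roughly between its two carbons. The forecaster assumed that breaking and making would be about equally advanced, so it guessed a central transition state.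

What the drawn structures themselves say is this. The reactant `[CH2:3]=[CH:6]C[CH:9](C)[N:2]([CH3:5])O` carries on N2 a hydroxyl group, the methyl carbon C5 with H5, and the carbon C9. C9 bears a methyl group and a methylene group that ties it to C6 of the terminal alkene. In the products `[CH2:5]=[N:2]O` and `C[CH:9]1C[CH:6]1[CH3:3]`, C3-H5 forms and C9-C6 forms, H5-C5 breaks and C9-N2 breaks. C5-N2 rises to a double bond, and C6-C3 drops to a single bond. At the transition state the reacting atoms form a ring of six atoms.

Bond orders (Wiberg, IAO basis) and IAO charges are ours, at B3LYP-D3(BJ)/def2-SVP on the geometries of the RGD1 data set. The saddle point and the energies are that set's own: electronic energies at B3LYP-D3/TZVP in the gas phase, each side as the set optimised it, each molecule on its own. The set assigned the saddle point to this reaction with a trained classifier, and it reports no path followed from it at a DFT level.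

The hydrogen comes up for inspection at once. The optimised saddle point has a C3-H5 distance of 1.58 Å at the transition state and an H5-C5 distance of 1.22 Å. On the new bond to hydrogen: the forecast of 1.45 Å for C3-H5 came out 0.13 Å too short, which counts as a hit. The bond orders of this pair are a C3-H5 bond order of 0.28 and an H5-C5 bond order of 0.64, and at the transition state, H5-C5 and C3-H5 are about equally far along.

Now the heavy atoms. The same structure shows a C9-C6 distance of 1.99 Å at the transition state and a C9-N2 distance of 2.44 Å. The forecast of 2.15 Å for C9-N2 came out 0.29 Å too short. In shares of the change, C9-N2 has made 66% of its change in bond order, and C9-C6 has made 47% of its change in bond order. Set against the hydrogen pair, at the transition state, C9-N2 is further along than H5-C5, and at the transition state, C9-C6 is further along than C3-H5. The two bonds that only change their order stand at a C5-N2 bond order of 1.29 at the transition state and a C6-C3 bond order of 1.46.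

Where does the saddle point stand as a whole? Over the set of bonds, the four forming and breaking bonds have made 44% of their change in bond order on average, and the calculation assigns a synchronicity of 0.80 at the transition state. As to its position, the blind forecast that the transition state would be central holds: the saddle point is central.

The energies close the answer. Between the two sides lies a reaction energy that comes to 13.4 kcal/mol. The back reaction meets a 63.1 kcal/mol reverse barrier above the separate products. In the forward direction the computed result is a 76.5 kcal/mol barrier above the reactant. For that height, the blind forecast of 55.0 kcal/mol for the barrier came out 21.5 kcal/mol too low.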